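The ring to watch is the one the reacting atoms make at the saddle point of `[N-:4]=[N+:2]=[O:8].C1CC([C:3]2=[CH:6]CCCC2)C1>>C1CC([C@:3]23CCCC[C@H:6]2[O:8][N:2]=[N:4]3)C1`: five atoms, O8, N2, N4, C3 and C6. As drawn, from left to right, this step is a 1,3-dipolar cycloaddition of nitrous oxide to an alkene.

Read the drawing the way you read any scheme. The alkene sits in a six-membered ring. C3 carries the cyclobutyl group and C6 carries a hydrogen. Nitrous oxide brings its oxygen end, O8, and its terminal nitrogen, N4, with N2 between them. Two bonds form: O8-C6 and N4-C3. C6-C3 drops to a single bond, and so does O8-N2. The drawn product has a new five-membered ring holding one oxygen and two nitrogens, and it shares C6-C3 with the old six-membered ring.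

As someone who makes molecules, I have three plain questions. How much energy does it take to reach that saddle point? What is the energy difference between the two sides of the reaction? And how far do those numbers differ from one level of theory to the next?

The level is B3LYP-D3(BJ)/def2-SVP in the gas phase, the energies are given in electronic energy and a barrier is counted from the separated molecules, unless something else is named. The saddle point and the minima on both sides were optimised at B3LYP-D3(BJ)/def2-SVP, and each other level here is a single point on those geometries. For this step the calculation gives a barrier of 23.7 kcal/mol at B3LYP-D3(BJ)/def2-SVP in the gas phase, in electronic energy, above the separated molecules. Between the two sides there is a reaction energy of -9.0 kcal/mol at B3LYP-D3(BJ)/def2-SVP in the gas phase, in electronic energy, between the separate, relaxed molecules of the two sides.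

With the functional kept and the basis set changed, the step has a barrier of 27.5 kcal/mol at B3LYP-D3(BJ)/def2-TZVP//B3LYP-D3(BJ)/def2-SVP in the gas phase, in electronic energy, above the separated molecules. Going from B3LYP-D3(BJ)/def2-SVP to B3LYP-D3(BJ)/def2-TZVP//B3LYP-D3(BJ)/def2-SVP, in electronic energy in the gas phase, raises the barrier, counted from the separated molecules, by 3.8 kcal/mol. Its counterpart for the two sides is a reaction energy of -4.5 kcal/mol at B3LYP-D3(BJ)/def2-TZVP//B3LYP-D3(BJ)/def2-SVP in the gas phase, in electronic energy, between the separate, relaxed molecules of the two sides.

With the functional changed as well, the step stands at a barrier of 32.7 kcal/mol at ωB97X-D/def2-TZVP//B3LYP-D3(BJ)/def2-SVP in the gas phase, in electronic energy, above the separated molecules. Going from B3LYP-D3(BJ)/def2-SVP to ωB97X-D/def2-TZVP//B3LYP-D3(BJ)/def2-SVP, in electronic energy in the gas phase, raises the barrier, counted from the separated molecules, by 9.0 kcal/mol. For the two sides this single point yields a reaction energy of -9.1 kcal/mol at ωB97X-D/def2-TZVP//B3LYP-D3(BJ)/def2-SVP in the gas phase, in electronic energy, between the separate, relaxed molecules of the two sides.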